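Read from the drawing, `[C@H]12CC[C@@H]([C@H](NC([C@@H]3CCCN3S(=O)(c3cc(Cl)cc(Cl)c3)=O)=O)[CH:9]2)O1.COC(=O)[CH:3]=[CH2:5]>>C1C[C@@H]2[C@@H:9]([CH2:5][CH:3]C(OC)=O)[C@H]([C@H]1O2)NC([C@@H]1CCCN1S(=O)(c1cc(cc(Cl)c1)Cl)=O)=O` puts the unpaired electron of the substrate on the ring carbon C9, which carries one hydrogen. One neighbour of C9 is the ring carbon bearing the amide nitrogen; the other is a bridgehead carbon bearing the oxygen that bridges the ring. The amide carbonyl leads on to a pyrrolidine ring whose nitrogen carries a sulfonyl group with a dichlorophenyl ring. In the methyl acrylate, C3 bears the ester group, and C5 is the unsubstituted methylene end of the double bond.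

The drawing shows an addition of a carbon radical to an alkene that bears an acceptor group.

One bond forms, C9-C5, joining the radical carbon to the methylene end. C5-C3 becomes single, and the product carries its unpaired electron on C3, beside the ester group.

How far apart are C9 and C5 at the transition state, and how long is C5-C3 in that structure? The computation gives C9-C5 at 2.29 Å at the saddle, beside C5-C3 of length 1.36 Å at the saddle point. For the alkene bond, the other two pictures give a C5-C3 distance of 1.32 Å at the path's start and C5-C3 at 1.49 Å at the path's end. The new bond itself comes to C9-C5 at 1.56 Å at the end of the path.

How high is the barrier, and where does the step stand in energy once C9-C5 has formed? For the energies, gas-phase free energy (low modes after Grimme, 1 atm and 298 K) is meant, counted from the complex of the two partners. The neural network potential OrbMol v2 supplied both energies and geometries. The climb comes out as an 8.0 kcal/mol barrier. For the step as a whole, the calculation yields a reaction energy of -18.8 kcal/mol, from one end of the path to the other. The barrier starts from one conformer and arrangement of the partners, and a lower one may exist. The potential was trained to match ωB97M-V/def2-TZVPD. Not drawn is a hydrogen bond at all three points, from a hydrogen on nitrogen of the substrate to a bridging oxygen of the methyl acrylate.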